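Six atoms form the ring in which the bonds change at the saddle point of `CS(=O)(=O)[C:3]([CH:8]=[CH2:9])=[CH2:1].CC(=O)OC[CH:4]=[O:7]>>CC(=O)OC[C@H:4]1[CH2:1][C:3](S(C)(=O)=O)=[CH:8][CH2:9][O:7]1`. What has to be known before anything else is which atoms these are. From the diene `[CH2:9]=[CH:8][C:3](=[CH2:1])S(C)(=O)=O` come C1, C3, C8 and C9; from the heterodienophile `CC(=O)OC[CH:4]=[O:7]` come C4 and O7.

The step drawn here, read from left to right, is a hetero-Diels-Alder reaction of a diene with a heterodienophile.

Which atoms end up joined? The drawing answers that. Two bonds form: C1-C4 joins a methylene end of the diene to the carbonyl carbon, and C9-O7 joins the other methylene end to the carbonyl oxygen. C3-C8 rises to a double bond. C1-C3 drops to a single bond, C8-C9 drops to a single bond, and C4-O7 drops to a single bond. The methylsulfonyl group stays on C3, and the acetoxymethyl group stays on C4. The saddle point is endo, with the acetoxymethyl group as the reference group.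

Where do the structures come from? The saddle point and the minima on both sides were optimised at B3LYP-D3(BJ)/def2-SVP, and every other level here is a single point on those structures. Two questions remain open. How high is the barrier at that level, and how far does the figure differ when the energy alone is taken at another level?

Unless something else is named, barriers are counted from the separated molecules and given in electronic energy, in the gas phase, at B3LYP-D3(BJ)/def2-SVP. The barrier comes out as a 12.8 kcal/mol barrier in electronic energy above the separated molecules at B3LYP-D3(BJ)/def2-SVP in the gas phase. The whole step also has to be known, and the calculation finds a -35.1 kcal/mol reaction energy in electronic energy between the separate, relaxed molecules of the two sides at B3LYP-D3(BJ)/def2-SVP in the gas phase.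

Is that figure tied to its level? The next level to ask about is PBE0-D3(BJ)/def2-SVP, which keeps the basis set and changes the functional. This single point yields an 11.2 kcal/mol barrier in electronic energy above the separated molecules at PBE0-D3(BJ)/def2-SVP//B3LYP-D3(BJ)/def2-SVP in the gas phase. For the whole step, it yields a -43.2 kcal/mol reaction energy in electronic energy between the separate, relaxed molecules of the two sides at PBE0-D3(BJ)/def2-SVP//B3LYP-D3(BJ)/def2-SVP in the gas phase. How large is the shift? In electronic energy in the gas phase, the change from B3LYP-D3(BJ)/def2-SVP to PBE0-D3(BJ)/def2-SVP//B3LYP-D3(BJ)/def2-SVP lowers the barrier, counted from the separated molecules, by 1.6 kcal/mol.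

What happens when functional and basis set both differ? Take ωB97M-V/def2-TZVP on the same structures. There the calculation has a 21.1 kcal/mol barrier in electronic energy above the separated molecules at ωB97M-V/def2-TZVP//B3LYP-D3(BJ)/def2-SVP in the gas phase. The step as a whole comes to a -32.4 kcal/mol reaction energy in electronic energy between the separate, relaxed molecules of the two sides at ωB97M-V/def2-TZVP//B3LYP-D3(BJ)/def2-SVP in the gas phase. Again the shift has to be stated. In electronic energy in the gas phase, the change from B3LYP-D3(BJ)/def2-SVP to ωB97M-V/def2-TZVP//B3LYP-D3(BJ)/def2-SVP raises the barrier, counted from the separated molecules, by 8.3 kcal/mol.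

The remaining level is ωB97X-D/6-311+G(d,p), with a functional and a basis set of its own. The saddle point now stands at a 21.2 kcal/mol barrier in electronic energy above the separated molecules at ωB97X-D/6-311+G(d,p)//B3LYP-D3(BJ)/def2-SVP in the gas phase. For the step as a whole, the figure is a -32.6 kcal/mol reaction energy in electronic energy between the separate, relaxed molecules of the two sides at ωB97X-D/6-311+G(d,p)//B3LYP-D3(BJ)/def2-SVP in the gas phase. One last check on the barrier remains. In electronic energy in the gas phase, the change from B3LYP-D3(BJ)/def2-SVP to ωB97X-D/6-311+G(d,p)//B3LYP-D3(BJ)/def2-SVP raises the barrier, counted from the separated molecules, by 8.4 kcal/mol.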